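A: Start with what is drawn. The reactant is `N[C:7](=O)[O:8][CH2:2][O:9]CO`. C7 is the carbonyl carbon of a carbamate: it carries an amino group, a doubly bonded oxygen and the ester oxygen O8. O8 is joined to the methylene carbon C2, and C2 carries a second oxygen, O9, which continues into a hydroxymethyl group.

B: And the products?

A: `[O:8]=[CH2:2]` and `N[C:7](=O)[O:9]CO`. C7-O9 forms. C7-O8 breaks, and C2-O9 breaks as well. C2-O8 rises to a double bond. The methylene unit leaves with O8, and the carbamate group ends up on the next oxygen of the chain.

B: So the reacting atoms are C7, O8, C2 and O9, a ring of four atoms at the transition state. What would one say from the structures alone?

A: A forecaster who saw no number reasoned that a four-membered cyclic arrangement could not align the breaking and forming bonds well, so the barrier should be high for a neutral molecule with no medium around it. It thought that the amino group would stabilise cationic character on C7 as O8 departs, and that this should keep the cost below that of a bare hydrocarbon shift.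

B: And the sequence?

A: The forecaster reasoned that O9 would bind C7 and let C2 go at once, since C2 should be supported by O8. It expected C7-O8 to break only afterwards, pushed by the nitrogen lone pair. The forecaster concluded that C2-O9 would change before C7-O8, that the transition state would be central, and that the path would run in two stages through its one saddle.

B: Then walk the path. Conventions before anything else.

A: Two of them: energies are given in electronic energy at B3LYP-D3(BJ)/def2-SVP in the gas phase, unless something else is named, and a barrier is counted from the minimum at the reactant end of the path. Also, the bond orders are of Wiberg's kind, in the IAO basis.

B: Where do the three bonds around the ring stand on the reactant side of the stretch?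

A: 27% into the stretch of the path in which the bonds change, the electronic energy at B3LYP-D3(BJ)/def2-SVP in the gas phase stands at 45.3 kcal/mol above the minimum at the reactant end of the path; C7-O9 is 1.96 Å long (bond order 0.19), C7-O8 is 1.70 Å long (0.64), C2-O9 is 1.46 Å long (0.88).

B: Now the top. How high is it, and where does it lie?

A: The climb comes out as a 62.2 kcal/mol barrier in electronic energy above the minimum at the reactant end of the path at B3LYP-D3(BJ)/def2-SVP in the gas phase. On the same geometries, the second functional yields a 63.5 kcal/mol barrier in electronic energy above the minimum at the reactant end of the path at ωB97M-V/def2-TZVP//B3LYP-D3(BJ)/def2-SVP in the gas phase.

B: Against the blind number?

A: The blind forecast of 40.0 kcal/mol for the barrier in electronic energy above the minimum at the reactant end of the path at B3LYP-D3(BJ)/def2-SVP in the gas phase came out 22.2 kcal/mol too low.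

B: And the location?

A: In the calculation the transition state comes at 54% of the stretch of the path in which the bonds change. As to its character, the blind forecast that the transition state would be central holds: judged by how far the bond changes have come, the transition state is central.

B: What about the sequence of the two breaking bonds?

A: Each has its own midpoint: C7-O8 reaches half of its change at 38% of the stretch of the path in which the bonds change, and C2-O9 reaches half of its change at 61% of that stretch. On the sequence itself: the blind forecast that C2-O9 would change before C7-O8 along the path has the numbers leaning against it: they put C7-O8 ahead, though not by enough on every measure for a firm call.

B: Does the path divide into parts?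

A: The forecast that the path would run in two stages does not hold: the path has a single stage.

B: Finish at the product end. Look at what still connects the departing methylene unit to the rest.

A: 97% into the stretch of the path in which the bonds change, the electronic energy at B3LYP-D3(BJ)/def2-SVP in the gas phase stands at 33.3 kcal/mol above the minimum at the reactant end of the path; C7-O9 is 1.41 Å long (bond order 0.93), C7-O8 is 2.42 Å long (0.02), C2-O9 is 2.14 Å long (0.11).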